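Read as drawn, the two reactants carry very different groups at their reacting atoms. In the nitrile oxide `N#C[C:3]#[N+:9][O-:8]` the dipole carbon C3 bears a cyano group and is joined through N9, which is drawn with a positive formal charge, to the terminal oxygen O8, which is drawn with a negative one. In the chloroalkene `C[C:1](C)=[CH:6]Cl` the two ends of the double bond are unlike: C1 bears two methyl groups, while C6 bears a hydrogen and a chlorine. The three-atom unit C3, N9, O8 can add across the alkene in two orientations, and each gives a five-membered ring.

On the chloro-bearing carbon at carbon path, C3-C6 forms and O8-C1 forms, which gives `C[C:1]1(C)[O:8][N:9]=[C:3](C#N)[C@H:6]1Cl`. On the chloro-bearing carbon at oxygen path, C3-C1 forms and O8-C6 forms, which gives `C[C:1]1(C)[C:3](C#N)=[N:9][O:8][C@@H:6]1Cl`. In both products the alkene carbons are drawn singly bonded to each other, and the bond between C3 and N9 is drawn as a double bond. The fork thus comes down to which alkene end meets the dipole carbon and which meets the oxygen.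

From the structures alone, the forecaster reasoned that the carbon-carbon bond would be the tighter of the two new bonds at the saddle point. The dipole carbon should then be the end that is sensitive to how many groups its partner atom carries, and the oxygen would tolerate the dimethyl-bearing carbon. The forecaster argued that the two methyl groups would push alkene electron density toward the chloro-bearing carbon, where the cyano-bearing dipole carbon would seek it. The chlorine lone pair was thought to push the opposite way, but the forecaster judged that its directing effect would be the smaller one. The forecaster expected that the path joining the chloro-bearing carbon to the dipole carbon would have the lower barrier, and that the chlorine would keep the gap small.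

For the energies that follow, the level is ωB97M-V/def2-TZVP//B3LYP-D3(BJ)/def2-SVP in the gas phase and the energies are given in electronic energy, unless something else is named; a barrier is counted from the separated molecules. On the ordering of the two barriers: the blind forecast that the chloro-bearing carbon at carbon path would have the lower barrier holds: the barrier in electronic energy above the separated molecules at ωB97M-V/def2-TZVP//B3LYP-D3(BJ)/def2-SVP in the gas phase on the chloro-bearing carbon at oxygen path, 15.8 kcal/mol, is higher than that on the chloro-bearing carbon at carbon path, 14.3 kcal/mol. The blind forecast of 1.5 kcal/mol for the gap by which the chloro-bearing carbon at carbon path would lie below the other, both barriers taken in electronic energy above the separated molecules at ωB97M-V/def2-TZVP//B3LYP-D3(BJ)/def2-SVP in the gas phase, came out exactly right, which counts as a hit.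

Stated as the calculation's own comparison, the barrier in electronic energy above the separated molecules at ωB97M-V/def2-TZVP//B3LYP-D3(BJ)/def2-SVP in the gas phase of the chloro-bearing carbon at oxygen path lies 1.5 kcal/mol above that of the chloro-bearing carbon at carbon path. In terms of these barriers, the chloro-bearing carbon at carbon path is favoured over the chloro-bearing carbon at oxygen path, of the paths computed.

What distinguishes the two saddle points can be asked one quantity at a time, and in each of them the reacting atoms form a ring of five atoms. For the electronic descriptors, bond orders are Wiberg bond orders in the IAO basis and charges are IAO charges, at B3LYP-D3(BJ)/def2-SVP. As to position along the path, the transition state is early in both paths. On the chloro-bearing carbon at carbon path, C3-C6 stands at 29% of its change in bond order at the transition state of the chloro-bearing carbon at carbon path, and O8-C1 stands at 20% of its change in bond order. On the chloro-bearing carbon at oxygen path, C3-C1 stands at 31% of its change in bond order at the transition state of the chloro-bearing carbon at oxygen path, and O8-C6 stands at 21% of its change in bond order.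

The charges come next. On the dipole side, the two paths are about the same in the charge on C3 and the charge on O8, all at the transition state. The alkene carbons are where the two orientations can be set side by side. The first saddle point shows C6 with a charge of -0.18 e at the transition state of the chloro-bearing carbon at carbon path and C1 with a charge of 0.08 e. The second shows C1 with a charge of 0.02 e at the transition state of the chloro-bearing carbon at oxygen path and C6 with a charge of -0.13 e.

The energy of the products is a separate question, and here the reaction energy in electronic energy between the separate, relaxed molecules of the two sides at ωB97M-V/def2-TZVP//B3LYP-D3(BJ)/def2-SVP in the gas phase on the chloro-bearing carbon at carbon path, -52.4 kcal/mol, and that on the chloro-bearing carbon at oxygen path, -52.0 kcal/mol, are about the same. What remains is how the two barriers stand at the level of the geometries themselves, where the barrier in electronic energy above the separated molecules at B3LYP-D3(BJ)/def2-SVP in the gas phase on the chloro-bearing carbon at oxygen path, 12.0 kcal/mol, is higher than that on the chloro-bearing carbon at carbon path, 10.6 kcal/mol.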